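What can be said before any energy is in hand? Only what the drawings carry. One partner is `[CH:1]#[N+:2][NH-:3]`: C1 bears a hydrogen and is triply bonded to N2, N2 carries a formal positive charge, and N3 bears a hydrogen and a formal negative charge. The other partner is `C/[CH:5]=[CH:9]/C1CCC1`, and its double bond joins C5 and C9. A methyl group sits on C5, a cyclobutyl ring sits on C9, and each of these two carbons keeps one hydrogen. The two groups stand trans across the double bond. The two alkene ends differ, and C1 and N3 differ as well.

What has to be settled next is which atom meets which. Two pairings exist, and each forms two bonds. On path 1, C1-C5 and N3-C9 form: `[CH:1]#[N+:2][NH-:3].C/[CH:5]=[CH:9]/C1CCC1>>C[C@H:5]1[CH:1]=[N:2][NH:3][C@@H:9]1C1CCC1`. On path 2, C1-C9 and N3-C5 form: `[CH:1]#[N+:2][NH-:3].C/[CH:5]=[CH:9]/C1CCC1>>C[C@@H:5]1[NH:3][N:2]=[CH:1][C@H:9]1C1CCC1`. Each pairing closes a five-membered ring out of C1, N2, N3, C5 and C9, and the drawn products are `C[C@H:5]1[CH:1]=[N:2][NH:3][C@@H:9]1C1CCC1` and `C[C@@H:5]1[NH:3][N:2]=[CH:1][C@H:9]1C1CCC1`. In both, C5-C9 drops to a single bond, and a double bond stands between C1 and N2. The ring atoms are the same; their neighbours are what differ. In the product of path 1 the methyl-bearing carbon is joined to C1 and the cyclobutyl-bearing carbon to N3. In the product of path 2 those two places are exchanged.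

Which pairing should have the lower barrier? The forecaster reasoned that two simple alkyl groups would give the alkene carbons only a small electronic bias. The forecaster reasoned that the carbon-carbon bond would form ahead of the nitrogen-carbon bond and that a group beside it would be felt more strongly. The forecaster judged that the cyclobutyl ring would be the larger group and that it would sit better at N3. Path 2 would form C1-C9 right beside the ring, and that should raise its barrier. The forecaster expected that path 1 would have the lower barrier.

Unless the sentence names something else, read every energy as electronic energy at ωB97M-V/def2-TZVP on geometries from B3LYP-D3(BJ)/def2-SVP in the gas phase and every barrier as measured from the separated molecules. Concerning the barriers, the blind forecast that path 1 would have the lower barrier does not hold: the barrier in electronic energy above the separated molecules at ωB97M-V/def2-TZVP//B3LYP-D3(BJ)/def2-SVP in the gas phase on path 1, 9.1 kcal/mol, and that on path 2, 9.3 kcal/mol, are about the same.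

Two energies describe no geometry, so the saddle points come next. At each transition state the reacting atoms form a ring of five atoms. How near have the new partners come? The saddle point of path 1 shows 2.27 Å for C1-C5 and 2.49 Å for N3-C9 at the transition state of path 1. The corresponding structure of path 2 shows 2.30 Å for C1-C9 and 2.42 Å for N3-C5 at the transition state of path 2.

A distance is one measure and bond order another, and bond orders are Wiberg bond orders in the IAO basis, at B3LYP-D3(BJ)/def2-SVP. How far has each new bond come? On path 1, C1-C5 stands at 27% of its change in bond order at the transition state of path 1, and N3-C9 stands at 20% of its change in bond order. On path 2, C1-C9 stands at 27% of its change in bond order at the transition state of path 2, and N3-C5 stands at 23% of its change in bond order. Where do these structures stand on the way from the separated molecules to the ring? The transition state is early in both paths.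

Can the two barriers be told apart at all? The barrier in electronic energy above the separated molecules at ωB97M-V/def2-TZVP//B3LYP-D3(BJ)/def2-SVP in the gas phase of path 2 and that of path 1 lie 0.2 kcal/mol apart, which counts as about the same. Path 1 and path 2 lie too close to name a winner.

A careful reader will ask next what the level used for the geometries gives for the same two barriers. The barrier in electronic energy above the separated molecules at B3LYP-D3(BJ)/def2-SVP in the gas phase on path 1, 5.6 kcal/mol, and that on path 2, 5.8 kcal/mol, are about the same.

One question remains, and it concerns the far end of each path: what do the two ring products show? The reaction energy in electronic energy between the separate, relaxed molecules of the two sides at ωB97M-V/def2-TZVP//B3LYP-D3(BJ)/def2-SVP in the gas phase on path 1, -68.0 kcal/mol, and that on path 2, -68.0 kcal/mol, are about the same.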